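Read the groups off the structures as drawn, and start here: `COC(=O)[c:7]1c(=O)o[cH:8][cH:5][cH:2]1.C[C:6](C=O)=[CH2:4]>>COC(=O)[C@:7]12C(=O)O[C@H:8]([CH:5]=[CH:2]1)[CH2:4][C@:6]2(C)C=O`. The step drawn here, read from left to right, is a Diels-Alder reaction of a 2-pyrone with an alkene. Take the ring molecule. What sits on C7? The ester group, and right beside C7 in the ring stands the ring's own carbonyl carbon, so C7 has two carbonyl groups next to it. What sits on C8? One hydrogen and the ring oxygen, the atom that links C8 to that ring carbonyl. Between these two ends lie C2 and C5, each bearing one hydrogen. As drawn, C7-C2 and C5-C8 are the two double bonds of the diene, and C2-C5 is the single bond between them. Now the alkene. Its reacting atoms are C6 and C4. C4 is a methylene end with two hydrogens. C6 carries a methyl group and a formyl group, so both substituents of the alkene stand on one carbon. Which bonds change? Two new carbon-carbon bonds form: C7-C6 joins the ester-bearing carbon to the carbon with the methyl and formyl groups, and C8-C4 joins the oxygen-bearing ring carbon to the methylene end. C6-C4 drops to a single bond. In the diene, C7-C2 drops to a single bond, C5-C8 drops to a single bond, and C2-C5 rises to a double bond. What is new in the product? A six-membered carbon ring, made of C7, C6, C4, C8, C5 and C2, spanned by a bridge from the old ring: the carbonyl carbon and the oxygen that link C7 to C8. On geometries from B3LYP-D3(BJ)/def2-SVP throughout: electronic energies in the gas phase, with barriers from the separated molecules. The barrier of this step: 10.7 kcal/mol at B3LYP-D3(BJ)/def2-SVP; 16.3 kcal/mol at B3LYP-D3(BJ)/def2-TZVP; the move, +5.6 kcal/mol. The 36 steps of its class computed alike show +4.8 kcal/mol in the median for that change, eight of ten between +3.5 kcal/mol and +6.1 kcal/mol: this step lies inside that span. A next step of this class computed alike: its barrier at B3LYP-D3(BJ)/def2-SVP plus the class's median, give or take 1.3 kcal/mol, is what to expect at B3LYP-D3(BJ)/def2-TZVP: it held in eight of ten or more of these steps. For this step the sum is 15.5 kcal/mol and the barrier at B3LYP-D3(BJ)/def2-TZVP 16.3 kcal/mol: 0.8 kcal/mol apart, within the allowance; without the median added the miss is 5.6 kcal/mol; this step is itself among the 36 steps counted.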